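Bonds to make and break, labels taken from the drawn reaction `O=[C:6]1[CH:1]=[C:9](F)[C@H:2]1Cl>>O=[C:6]=[CH:1]/[C:9](F)=[CH:2]/Cl`. No new bond forms between atoms that were apart. C6-C2 breaks, and that is the one bond lost outright. C6-C1 rises to a double bond, C9-C2 rises to a double bond, and C1-C9 drops to a single bond. The reactant has a four-membered ring of C6, C1, C9 and C2, and the product is an open chain. C6 keeps its oxygen, C9 keeps the fluorine and C2 keeps the chlorine, so all the action stays among these four carbons.

As drawn, from left to right, this step is an electrocyclic ring opening of a cyclobutenone to a vinylketene.

The saddle point and the minima on both sides were optimised at B3LYP-D3(BJ)/def2-SVP in gas phase. Every other level in these notes is a single point on those geometries. Open questions for later me: how high is the saddle point above the ring, how far does that number differ from level to level, and how do the two sides of the step stand against each other at each level?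

For these notes, energies are given in electronic energy at B3LYP-D3(BJ)/def2-SVP in the gas phase, unless something else is named, and a barrier is counted from the reactant at its lowest located minimum. Start with the geometry's own level, where the step has a barrier of 19.8 kcal/mol in electronic energy above the reactant at its lowest located minimum at B3LYP-D3(BJ)/def2-SVP in the gas phase. Swapping the basis set gives a barrier of 20.1 kcal/mol in electronic energy above the reactant at its lowest located minimum at B3LYP-D3(BJ)/6-31G(d)//B3LYP-D3(BJ)/def2-SVP in the gas phase. Changing to another functional on that basis set gives a barrier of 23.6 kcal/mol in electronic energy above the reactant at its lowest located minimum at M06-2X/6-31G(d)//B3LYP-D3(BJ)/def2-SVP in the gas phase. Keeping that functional and swapping the basis set again gives a barrier of 22.9 kcal/mol in electronic energy above the reactant at its lowest located minimum at M06-2X/6-311+G(d,p)//B3LYP-D3(BJ)/def2-SVP in the gas phase. Next comes a new pairing of functional and basis set, with a barrier of 21.2 kcal/mol in electronic energy above the reactant at its lowest located minimum at PBE0-D3(BJ)/def2-TZVP//B3LYP-D3(BJ)/def2-SVP in the gas phase. The final level in the set has a barrier of 24.1 kcal/mol in electronic energy above the reactant at its lowest located minimum at ωB97X-D/6-311+G(d,p)//B3LYP-D3(BJ)/def2-SVP in the gas phase.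

Now the two ends of the step, in the same order. The geometry's own level has a reaction energy of -4.1 kcal/mol in electronic energy between the separate, relaxed molecules of the two sides at B3LYP-D3(BJ)/def2-SVP in the gas phase. The first basis swap gives a reaction energy of -2.4 kcal/mol in electronic energy between the separate, relaxed molecules of the two sides at B3LYP-D3(BJ)/6-31G(d)//B3LYP-D3(BJ)/def2-SVP in the gas phase. The two levels of the second functional give a reaction energy of -1.5 kcal/mol in electronic energy between the separate, relaxed molecules of the two sides at M06-2X/6-31G(d)//B3LYP-D3(BJ)/def2-SVP in the gas phase and a reaction energy of -2.6 kcal/mol in electronic energy between the separate, relaxed molecules of the two sides at M06-2X/6-311+G(d,p)//B3LYP-D3(BJ)/def2-SVP in the gas phase. The new pairing gives a reaction energy of -0.4 kcal/mol in electronic energy between the separate, relaxed molecules of the two sides at PBE0-D3(BJ)/def2-TZVP//B3LYP-D3(BJ)/def2-SVP in the gas phase. The final level gives a reaction energy of 0.1 kcal/mol in electronic energy between the separate, relaxed molecules of the two sides at ωB97X-D/6-311+G(d,p)//B3LYP-D3(BJ)/def2-SVP in the gas phase.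

Last job: the barrier shifts, each one measured against the geometry's own level. For the first basis swap, going from B3LYP-D3(BJ)/def2-SVP to B3LYP-D3(BJ)/6-31G(d)//B3LYP-D3(BJ)/def2-SVP, in electronic energy in the gas phase, moves the barrier, counted from the reactant at its lowest located minimum, by 0.3 kcal/mol, which counts as about the same. For the second functional on that basis set, going from B3LYP-D3(BJ)/def2-SVP to M06-2X/6-31G(d)//B3LYP-D3(BJ)/def2-SVP, in electronic energy in the gas phase, raises the barrier, counted from the reactant at its lowest located minimum, by 3.8 kcal/mol. With the basis swapped again, going from B3LYP-D3(BJ)/def2-SVP to M06-2X/6-311+G(d,p)//B3LYP-D3(BJ)/def2-SVP, in electronic energy in the gas phase, raises the barrier, counted from the reactant at its lowest located minimum, by 3.1 kcal/mol. For the new pairing, going from B3LYP-D3(BJ)/def2-SVP to PBE0-D3(BJ)/def2-TZVP//B3LYP-D3(BJ)/def2-SVP, in electronic energy in the gas phase, raises the barrier, counted from the reactant at its lowest located minimum, by 1.4 kcal/mol. And for the final level, going from B3LYP-D3(BJ)/def2-SVP to ωB97X-D/6-311+G(d,p)//B3LYP-D3(BJ)/def2-SVP, in electronic energy in the gas phase, raises the barrier, counted from the reactant at its lowest located minimum, by 4.2 kcal/mol.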